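The reactant `CCOC(=O)[C@H:7]1[CH2:3][C:6](c2ccccc2)=[N:5]1` is a four-membered ring with two substituents. The ester group sits on C7, which is also bonded to N5 and C3. The phenyl group sits on C6, the ring carbon double-bonded to N5. C3, a methylene carbon, links C6 and C7. Read from left to right, the drawn reaction is `CCOC(=O)[C@H:7]1[CH2:3][C:6](c2ccccc2)=[N:5]1>>CCOC(=O)/[CH:7]=[N:5]/[C:6](c1ccccc1)=[CH2:3]`. The step drawn here, read from left to right, is a four-electron ring opening of a 1-azetine.

Comparing the two sides, C3-C7 breaks. C3-C6 rises to a double bond and N5-C7 rises to a double bond, while C6-N5 drops to a single bond. The ester group stays on C7 and the phenyl group stays on C6. Does the path pass through an intermediate? How long is C3-C7 at the saddle point, how far has it come there, and where does that point lie between reactant and product? Does charge gather on either end of the breaking bond?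

The calculation locates a saddle point with a single imaginary frequency of 616i cm-1. The optimised structures have C3-C7 at 1.56 Å at the reactant end of the path, then C3-C7 at 2.12 Å at the transition state. By bond order is meant the Wiberg bond order in the IAO basis, by charge the IAO charge, at B3LYP-D3(BJ)/def2-SVP. For the breaking bond, the saddle point has C3-C7 with a bond order of 0.56 at the transition state, and C3-C7 has covered 45% of the way to its product bond order. Elsewhere in the ring, the same structure has C3-C6 with a bond order of 1.29, N5-C7 with a bond order of 1.33 and C6-N5 with a bond order of 1.50. This is a central transition state, and the path runs in one stage.

At one end of the breaking bond, C3 carries -0.29 e on C3 at the reactant end of the path, then -0.32 e on C3 at the transition state. At the other end, C7 carries -0.03 e on C7 at the reactant end of the path, then -0.01 e on C7 at the transition state.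

How high is the climb to this saddle point, and where does the step end? Energies are given in electronic energy with zero-point energy at ωB97M-V/def2-TZVP//B3LYP-D3(BJ)/def2-SVP in the gas phase, unless something else is named, and a barrier is counted from the reactant at its lowest located minimum. The climb comes out as a barrier of 35.9 kcal/mol in electronic energy with zero-point energy above the reactant at its lowest located minimum at ωB97M-V/def2-TZVP//B3LYP-D3(BJ)/def2-SVP in the gas phase. For the end of the step, the calculation has a 2.1 kcal/mol reaction energy in electronic energy with zero-point energy between the separate, relaxed molecules of the two sides at ωB97M-V/def2-TZVP//B3LYP-D3(BJ)/def2-SVP in the gas phase.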